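`CC/[CH:8]=[N+:4](/C)[O-:2].CO[CH:6]=[CH2:3]>>CC[C@@H:8]1[N:4](C)[O:2][CH2:3][C@H:6]1OC`

`C/[N+:4]([O-:2])=[CH:8]/C1CC1.CO[CH:6]=[CH2:3]>>CO[C@H:6]1[C@H:8](C2CC2)[N:4](C)[O:2][CH2:3]1`

One class holds both reactions shown: taken from left to right as drawn, either one is a 1,3-dipolar cycloaddition of a nitrone to an alkene.

Common to the ethyl member and the cyclopropyl member is the alkene on the left-hand side, with its methoxy group on C6 and its methylene end at C3. Its partner in each reaction is a nitrone: C8 and N4 share a double bond, N4 bears a methyl group and the positive formal charge, and O2, bonded to N4, bears the negative one. The right-hand side of each reaction is a single molecule with a saturated ring of five atoms, one nitrogen, one oxygen and three carbons, and it has no formal charges. That ring contains two bonds absent from the left-hand side: C8-C6 and O2-C3 form. C8-N4 drops to a single bond, and C6-C3 drops to a single bond; no connection between two atoms is lost. The one group changed is the substituent on C8: an ethyl group in the ethyl member, a cyclopropyl group in the cyclopropyl member. It stands directly on an atom whose bonds change. On the left-hand side, C8 is the carbon end of the double bond to N4; on the right-hand side, C8 is a ring carbon bonded to N4 and C6.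

At neither level is a structure relaxed again: reactants and products stand as optimised at B3LYP-D3(BJ)/def2-SVP; a reaction energy is, for both members, the difference between the separate, relaxed molecules of the two sides, left-hand side subtracted from right-hand side; lower means more negative or less positive, and a lower member is named only where the two differ by more than 1.0 kcal/mol; gas phase and electronic energy are common to the four reaction energies.

The reaction energies at B3LYP-D3(BJ)/def2-SVP are -24.3 kcal/mol (the ethyl member) and -24.4 kcal/mol (the cyclopropyl member): too close to call, the difference being 0.1 kcal/mol.

The ethyl member has a reaction energy of -17.0 kcal/mol at B3LYP-D3(BJ)/def2-TZVP, the cyclopropyl member one of -15.8 kcal/mol; the ethyl member's reaction energy is the lower of the two, by 1.2 kcal/mol.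

The difference, the cyclopropyl member's reaction energy less the ethyl member's, is itself a reaction energy: that of a formal exchange, the cyclopropyl member's reaction run forwards and the ethyl member's run backwards.

From B3LYP-D3(BJ)/def2-SVP to B3LYP-D3(BJ)/def2-TZVP, +7.3 kcal/mol is the shift of the ethyl member's reaction energy and +8.6 kcal/mol that of the cyclopropyl member's; the difference reads -0.1 kcal/mol at B3LYP-D3(BJ)/def2-SVP and +1.2 kcal/mol at B3LYP-D3(BJ)/def2-TZVP and so changes by 1.3 kcal/mol.

The count for this class covers 542 pairs built from 654 reactions: this change of level shifts a reaction energy by 7.4 kcal/mol and the difference within a pair by 0.6 kcal/mol, median sizes; in eight pairs out of ten the difference changes by at most 1.2 kcal/mol; 389 pairs can be ranked at B3LYP-D3(BJ)/def2-SVP, and at B3LYP-D3(BJ)/def2-TZVP the ranking is unchanged in 358, reversed in none and lost, as too close, in 31; this pair is one of the pairs counted for the class.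

On a further pair from this class, the difference at B3LYP-D3(BJ)/def2-SVP is kept as the estimate at B3LYP-D3(BJ)/def2-TZVP, with 1.2 kcal/mol either way covering eight cases out of ten; of the 389 ranked pairs the ranking survives in 358; a difference changes by 0.6 kcal/mol in the median, a reaction energy on its own shifts by 7.4 kcal/mol: at least twice as much; whether either level is right in itself, these counts do not say.

This pair: a change of 1.3 kcal/mol in the difference, outside the 1.2 kcal/mol that covers eight pairs in ten; and a ranking is possible at B3LYP-D3(BJ)/def2-TZVP (the ethyl member lower) but not at B3LYP-D3(BJ)/def2-SVP.

How often such an estimate holds was counted on some computed cases of the class; for further cases it may hold less often.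

B3LYP-D3(BJ)/def2-TZVP puts the reaction energies too high: on the same geometries ωB97M-V/def2-TZVP gives -27.9 kcal/mol for the ethyl member and -27.7 kcal/mol for the cyclopropyl member. By those values the two reaction energies are too close to rank.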